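`C/[CH:5]=[N:4]\[CH:7]=[C:8](/C)C(N)N`

C5 bears a methyl group and one hydrogen, C7 one hydrogen, and C8 a methyl group and a carbon that carries two amino groups. N4 is bonded only to C5 and C7. The reaction as drawn is `C/[CH:5]=[N:4]\[CH:7]=[C:8](/C)C(N)N>>C/[CH:5]=[N+:4]1\[CH-:7][C@:8]1(C)C(N)N`. On the left stands an open chain: C5 is double-bonded to N4, N4 is single-bonded to C7, and C7 is double-bonded to C8. On the right, N4 is also joined to C8, so a ring of three atoms closes. C8-N4 is the new bond, and C8-C7 drops to a single bond. The drawing places a positive formal charge on N4 and a negative one on C7.

How high is the saddle point between the open chain and this charged ring, and how far does that number differ from level to level? How much energy separates the two ends of the path at each level? The saddle point and the minima on both sides were optimised at B3LYP-D3(BJ)/def2-SVP, and every other level is a single point on those structures. What follows is electronic energy at B3LYP-D3(BJ)/def2-SVP in the gas phase wherever nothing else is named, with each barrier counted from the minimum at the reactant end of the path.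

The calculation starts from the geometry's own level: at B3LYP-D3(BJ)/def2-SVP, in electronic energy, the D3(BJ) dispersion term moves the barrier, counted from the minimum at the reactant end of the path, by 0.7 kcal/mol, which counts as about the same. The next single point differs in both functional and basis set: going from B3LYP-D3(BJ)/def2-SVP to M06-2X/def2-TZVP//B3LYP-D3(BJ)/def2-SVP, in electronic energy in the gas phase, raises the barrier, counted from the minimum at the reactant end of the path, by 1.8 kcal/mol. The remaining one differs in both as well: going from B3LYP-D3(BJ)/def2-SVP to ωB97M-V/def2-TZVP//B3LYP-D3(BJ)/def2-SVP, in electronic energy in the gas phase, raises the barrier, counted from the minimum at the reactant end of the path, by 2.5 kcal/mol.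

Now the barriers themselves. Keeping the structures of the saddle point and of the minima on both sides as B3LYP-D3(BJ)/def2-SVP gave them, the barrier in electronic energy above the minimum at the reactant end of the path in the gas phase is 62.8 kcal/mol at B3LYP-D3(BJ)/def2-SVP, 63.5 kcal/mol at B3LYP/def2-SVP, 64.6 kcal/mol at M06-2X/def2-TZVP and 65.2 kcal/mol at ωB97M-V/def2-TZVP.

The ring at the end of the path has an energy of its own, and the open chain is the reference for it. The geometry's own level yields a reaction energy in electronic energy between the minima at the two ends of the path at B3LYP-D3(BJ)/def2-SVP in the gas phase that comes to 53.0 kcal/mol. The single point on the same structures with the dispersion term removed yields a reaction energy in electronic energy between the minima at the two ends of the path at B3LYP/def2-SVP//B3LYP-D3(BJ)/def2-SVP in the gas phase that comes to 54.2 kcal/mol. Next comes a reaction energy in electronic energy between the minima at the two ends of the path at M06-2X/def2-TZVP//B3LYP-D3(BJ)/def2-SVP in the gas phase that comes to 52.7 kcal/mol. The remaining single point ends the series with a reaction energy in electronic energy between the minima at the two ends of the path at ωB97M-V/def2-TZVP//B3LYP-D3(BJ)/def2-SVP in the gas phase that comes to 55.6 kcal/mol.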